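`[Pd+:1]<-1(<-[P:3](C)(C)CCC[P:4]1(C)C)[CH2:2][CH2:6]c1c(NC=C2C(CC(CC2=O)(C)C)=O)ccc(c1)[N+](=O)[O-]>>[PdH+:1]<-1<-2(<-[CH2:2]=[CH:6]2c2c(ccc(c2)[N+]([O-])=O)NC=C2C(=O)CC(C)(C)CC2=O)<-[P:3](CCC[P:4]1(C)C)(C)C`

Start at the far end of the drawing, at the ring with two ketones and a carbon carrying a pair of methyl groups. The ring carbon between the ketones is doubly bonded to a carbon that leads on to a nitrogen. That nitrogen sits on a benzene ring with a nitro group opposite it. The neighbouring ring carbon bonds to C6, which holds H6 and is joined to C2, and C2 sits on Pd1. At the start Pd1 carries bis(dimethylphosphino)propane. The drawing omits it, but at the start H6 and C6 are already held by Pd1, an agostic contact. What happens here is the loss of a beta hydrogen from a cationic palladium alkyl to the metal. By the drawing, Pd1-H6 forms, and C6-H6 breaks; C6 joins Pd1 as part of the bound alkene. The neural network potential OrbMol v2 gave both energies and geometries. The complex is a singly charged cation, treated without a counterion.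

The forecaster had the kind of step, the drawing and a short note on the start, and no number. It judged that the start already lay far along the path, with H6 held side-on by Pd1, and that the step needed only a slide of H6 onto the metal while C2 and C6 took on alkene character, so it looked for a very small barrier. It reasoned that the cationic metal was strongly electron-hungry and held the start tight, while the chelating diphosphine stayed in place. The new hydride had to sit opposite a phosphorus, a strong pairing that cost energy, and the nitro-bearing aryl on C6 made the alkene a poorer donor to the cation, with some help from its link to the ring. The crowding at C6 from the ortho arm eased a little on flattening, but overall it placed the hydride alkene slightly above the start. A mildly uphill step suggested a late saddle, so it took H6 to be almost at its final hydride length on the metal and well stretched away from C6.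

OrbMol v2 aims to copy ωB97M-V/def2-TZVPD; a small network taught at this level on like steps corrected its electronic energies. Zero-point energy is left out of the electronic energies, and a hydrogen moves in this step. Energies are gas-phase electronic energy, measured from the first minimum, where nothing else is named. The step faces a 5.3 kcal/mol barrier in electronic energy. A single initial conformer stands behind the barrier. The guess for the barrier in electronic energy, 4.5 kcal/mol, lay 0.8 kcal/mol too low. Counted from the start, the final form is 3.3 kcal/mol higher in electronic energy. On end minus start in electronic energy the forecaster offered 2.5 kcal/mol, which is 0.8 kcal/mol too low. One barrier of the step, forward or back, lies near the method's error. The calculation also gives a free energy barrier of 4.6 kcal/mol at 298 K and one atmosphere (low modes treated after Grimme). The thermal terms were taken from the uncorrected potential. The free energy of the step at 298 K comes to 2.8 kcal/mol.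

Take the migrating hydrogen first. C6-H6 is 1.18 Å in the first minimum and 1.72 Å at the transition state. The forecast of 1.55 Å for C6-H6 at the saddle point turned out 0.17 Å too short. Pd1-H6 passes from 1.59 Å in the transition structure to 1.57 Å in the second minimum. The guess of 1.62 Å for Pd1-H6 at the saddle lay 0.03 Å too long. Then come the carbons of the new alkene. In the first minimum Pd1-C6 is 2.35 Å, at the saddle point 2.28 Å. Pd1-C2 is 2.03 Å in the first minimum, 2.15 Å in the transition state and 2.28 Å in the second minimum. In the first minimum C2-C6 is 1.50 Å, at the saddle point 1.41 Å, in the second minimum 1.37 Å. Last come the phosphorus atoms of the chelate. Pd1-P3 moves from 2.25 Å in the first minimum to 2.33 Å in the transition state and to 2.37 Å in the second minimum. Pd1-P4 is 2.35 Å in the first minimum, 2.28 Å in the transition structure and 2.24 Å in the second minimum. At the start C2 stands across Pd1 from P4, at the end the former H6 from P3, and no rearranged form was computed.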